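Before any number is asked for, what do the drawings alone show? The first partner, `CC[N+:8](=[CH2:5])[O-:2]`, has a positively charged nitrogen N8 that bears an ethyl group, a negatively charged oxygen O2 and a doubly bonded methylene carbon C5. The second partner, `NC(=O)[CH:9]=[CH2:4]`, is an alkene: its methylene end is C4, and its other carbon, C9, carries a primary amide group. The product `CC[N:8]1[CH2:5][C@@H:9](C(N)=O)[CH2:4][O:2]1` is a saturated ring of five members in which N8 is joined to both O2 and C5, and the amide group stays on C9.

Reading reactants against product, two bonds form. C5-C9 is a new bond between the methylene carbon of the first partner and the amide-bearing carbon of the second. O2-C4 is a new bond between the oxygen and the methylene end of the alkene. C5-N8 drops to a single bond, and C9-C4 drops to a single bond as well. The reacting atoms form a ring of five atoms at the transition state, which is endo and has the amide carbonyl group s-cis to the reacting C9-C4 double bond.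

What remains open? How many stages does the path have? Where on it does the transition state lie? How high is the barrier? And where do the two new bonds stand at given points of the path?

A sceptic needs the conventions settled at the outset: the level is B3LYP-D3(BJ)/def2-SVP in the gas phase and the energies are given in electronic energy, unless something else is named; a barrier is counted from the complex of the two partners. Likewise, bond orders are Wiberg bond orders in the IAO basis and charges are IAO charges.

On the number of stages, the path has a single stage.

Now to the reactant end, where the thing to look at is the pair of distances between the atoms that are to be joined. In the calculation, at 1% of the stretch of the path in which the bonds change the electronic energy at B3LYP-D3(BJ)/def2-SVP in the gas phase is 1.7 kcal/mol above the complex of the two partners, with C5-C9 at 2.78 Å (bond order 0.06), O2-C4 at 2.42 Å (0.11).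

Where does each new bond reach the midpoint of its change? For the carbon-carbon bond, C5-C9 is half changed at 61% of the stretch of the path in which the bonds change. For the carbon-oxygen bond, O2-C4 is half changed at 54% of that stretch.

Where does the top of the profile stand? By the computed path, the transition state comes at 51% of that stretch, and judged by how far the bond changes have come, the transition state is central.

How high is that top? The path's own level yields a 10.0 kcal/mol barrier in electronic energy above the complex of the two partners at B3LYP-D3(BJ)/def2-SVP in the gas phase. A single-point check on the same geometries returns a 12.3 kcal/mol barrier in electronic energy above the complex of the two partners at ωB97M-V/def2-TZVP//B3LYP-D3(BJ)/def2-SVP in the gas phase.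

What is left to know is the state of the ring on the product side of the top, again through the two new contacts and the energy. There, at 75% of the stretch of the path in which the bonds change the electronic energy at B3LYP-D3(BJ)/def2-SVP in the gas phase is 2.4 kcal/mol above the complex of the two partners, with C5-C9 at 1.95 Å (bond order 0.66), O2-C4 at 1.70 Å (0.75).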